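In `[H]/N=C([N:5]=C)/[CH:9]=[CH:8]/C>>[H]/N=C1\[N+:5](=C)[C@H:8](C)[CH-:9]1`, the bond to be made is C8-N5, and C9-C8 drops to a single bond. The steps classed with this one are steps that start from one molecule, taken from a public data set and computed anew; they share one pattern of bonds with it: a carbon-nitrogen bond forms and a carbon-carbon double bond becomes a single bond. In the steps of one class the same bonds change and the same ones share an atom; the members have at most 10 non-hydrogen atoms. The reactant is an open chain, with no ring and no formal charge. At its centre stands a carbon without a label, which carries three neighbours: a doubly bonded nitrogen with one hydrogen on it, N5, and C9. N5 is singly bonded to this central carbon and doubly bonded to a methylene carbon. C9 holds one hydrogen and is doubly bonded to C8, and C8 holds one hydrogen and a methyl group. N5 and C8 stand at the two ends of a chain of four atoms, with the central carbon and C9 between them. In the product, the bond from C8 to N5 closes a four-membered ring of N5, C8, C9 and the central carbon. N5 now bears a formal positive charge and three bonded neighbours. C9 bears a formal negative charge and one hydrogen. C8 is a new stereocentre, with N5, C9, a methyl group and a hydrogen around it. The two barriers told here count from the minimum at the reactant end of the path; in this class one molecule passes through the saddle point; all at B3LYP-D3(BJ)/def2-SVP in the gas phase, the geometries and harmonic frequencies too. Zero-point energy is what a molecule's vibrations keep at absolute zero; a barrier takes in its change from starting point to saddle point. In electronic energy the barrier is 55.8 kcal/mol, with zero-point energy 54.3 kcal/mol: this step's correction comes to -1.5 kcal/mol. 77 steps of the class are counted: their median correction is -2.0 kcal/mol, and four of five run from -2.7 kcal/mol to -1.3 kcal/mol; this step's correction lies inside that range. For a further step of the class: its electronic barrier less 2.0 kcal/mol, margin 0.7 kcal/mol: enough in at least four of five counted steps. Checked on this step itself: 53.8 kcal/mol from the rule, 54.3 kcal/mol from the calculation, a distance of 0.5 kcal/mol, inside the margin.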